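What does "the barrier" of the step `CCC(=O)/[C:4](C)=[S+:8]/[O-:2].FC(F)(F)[C:7]#[CH:1]>>CCC(=O)[C@@:4]1(C)[S:8][O:2][CH:1]=[C:7]1C(F)(F)F` amount to, and on what does its number depend?

Two bonds have to be made, C4-C7 and O2-C1, and no bond is drawn as broken outright. C4-S8 drops to a single bond, and C7-C1 drops from a triple to a double bond. C4 carries a methyl group and a propanoyl group and is doubly bonded to S8, which bears a formal positive charge, while O2 bears a formal negative charge. In the alkyne, C7 carries the trifluoromethyl group and C1 carries a hydrogen. The new ring holds five atoms, C4, S8, O2, C1 and C7, and its drawn form has no formal charges left. As drawn, from left to right, this step is a 1,3-dipolar cycloaddition of a sulfine (a thiocarbonyl oxide) to an alkyne. This sulfine has two forms, and this step starts from the one with the larger group on carbon across from the oxygen; its barrier and reaction energy count from that form alone.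

Three questions are open. From which point is the barrier counted? How far does its number move when the method changes on the same structures? What does a continuum solvent do to it?

The energies need a convention. Unless something else is named, barriers are counted from the separated molecules and given in electronic energy, in the gas phase, at ωB97M-V/def2-TZVP//B3LYP-D3(BJ)/def2-SVP. For the saddle point of this step, the calculation gives a barrier of 21.4 kcal/mol in electronic energy above the separated molecules at ωB97M-V/def2-TZVP//B3LYP-D3(BJ)/def2-SVP in the gas phase.

The two partners also form a complex, the minimum at the reactant end of the path, and that minimum is a starting point of its own. Counted from there, the same saddle point carries a barrier of 26.7 kcal/mol in electronic energy above the complex of the two partners at ωB97M-V/def2-TZVP//B3LYP-D3(BJ)/def2-SVP in the gas phase. For the distance between the two zeros, counted from the complex of the two partners the barrier in electronic energy at B3LYP-D3(BJ)/def2-SVP in the gas phase is 9.3 kcal/mol higher than counted from the separated molecules. The depth of the complex is no sharp number here: in a double-zeta basis close partners borrow each other's basis functions, and that lowers both the complex and the transition state by a few kcal/mol against the separated molecules.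

Now the zero stays at the separated molecules, the structures stay as they are, and the method changes. Level after level on the same structures (the saddle point and the minima on both sides, from B3LYP-D3(BJ)/def2-SVP), the barrier in electronic energy above the separated molecules in the gas phase reads 9.9 kcal/mol at B3LYP-D3(BJ)/def2-SVP, 11.7 kcal/mol at M06-2X/6-31G(d), 22.3 kcal/mol at M06-2X/def2-TZVP, 25.1 kcal/mol at ωB97X-D/def2-TZVP and 21.4 kcal/mol at ωB97M-V/def2-TZVP. Each entry can be read against the geometry's own level. Set against B3LYP-D3(BJ)/def2-SVP, M06-2X/6-31G(d)//B3LYP-D3(BJ)/def2-SVP raises the barrier, counted from the separated molecules, by 1.8 kcal/mol; both barriers are in electronic energy in the gas phase. Next, set against B3LYP-D3(BJ)/def2-SVP, M06-2X/def2-TZVP//B3LYP-D3(BJ)/def2-SVP raises the barrier, counted from the separated molecules, by 12.4 kcal/mol; both barriers are in electronic energy in the gas phase. Then, set against B3LYP-D3(BJ)/def2-SVP, ωB97X-D/def2-TZVP//B3LYP-D3(BJ)/def2-SVP raises the barrier, counted from the separated molecules, by 15.2 kcal/mol; both barriers are in electronic energy in the gas phase.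

Two solvents remain, each with two continuum models. First, the barrier, counted from the separated molecules, rises by 2.9 kcal/mol on the way from the gas phase into a conductor-like polarizable continuum model of acetonitrile, at B3LYP-D3(BJ)/def2-SVP, in electronic energy. Next, the barrier, counted from the separated molecules, rises by 1.7 kcal/mol on the way from the gas phase into the SMD (solvation model based on density) continuum model of acetonitrile, at B3LYP-D3(BJ)/def2-SVP, in electronic energy. Then, the barrier, counted from the separated molecules, rises by 1.7 kcal/mol on the way from the gas phase into a conductor-like polarizable continuum model of toluene, at B3LYP-D3(BJ)/def2-SVP, in electronic energy. Last, the barrier, counted from the separated molecules, rises by 1.4 kcal/mol on the way from the gas phase into the SMD (solvation model based on density) continuum model of toluene, at B3LYP-D3(BJ)/def2-SVP, in electronic energy.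

Where does the step lead? The path has a reaction energy that comes to -48.3 kcal/mol in electronic energy between the minima at the two ends of the path at ωB97M-V/def2-TZVP//B3LYP-D3(BJ)/def2-SVP in the gas phase. The same path shows a reaction energy that comes to -55.3 kcal/mol in electronic energy between the minima at the two ends of the path at B3LYP-D3(BJ)/def2-SVP in the gas phase.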